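Two bonds have to be made in `O=C1CC[N+:3](=[CH2:5])[N-:9]1.CC(=O)N[CH:2]=[CH2:1]>>CC(=O)N[C@H:2]1[N:9]2C(=O)CC[N:3]2[CH2:5][CH2:1]1`: C5-C1 and N9-C2. As drawn, from left to right, this step is a 1,3-dipolar cycloaddition of an azomethine imine to an alkene. No bond is lost outright: C5-N3 drops to a single bond, and C1-C2 drops to a single bond. `[CH2:5]=[N+:3]1CCC(=O)[N-:9]1` is drawn as a five-membered ring that holds a carbonyl group and two adjacent nitrogen atoms. One of these, N3, bears the formal positive charge and is double-bonded to the methylene carbon C5 outside the ring; the other, N9, bears the formal negative charge and stands next to the carbonyl carbon. In `[CH2:1]=[CH:2]NC(C)=O`, C2 bears the acetamido group through its nitrogen, and C1 is the terminal methylene carbon. C5 has to meet C1 and N9 has to meet C2, so the new ring in `CC(=O)N[C@@H:2]1[CH2:1][CH2:5][N:3]2CCC(=O)[N:9]12` runs through C5, C1, C2, N9 and N3. The transition state of this step has the endo shape, taken with the acetamido group on C2 as the reference.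

Following the step along its path calls for energies and bond orders. Here the level is B3LYP-D3(BJ)/def2-SVP in the gas phase, energies are told in electronic energy and a barrier is measured from the complex of the two partners, save where something else is named. The bond orders are of Wiberg's kind, in the IAO basis. The pairs of atoms to look at are C5 with C1 and N9 with C2: 25% into the stretch of the path in which the bonds change, the electronic energy at B3LYP-D3(BJ)/def2-SVP in the gas phase stands at 10.1 kcal/mol above the complex of the two partners; C5-C1 is 2.29 Å long (bond order 0.25), N9-C2 is 2.54 Å long (0.12). Where, on the way to C5-C1 and N9-C2, does the transition state lie? The transition state comes at 37% of the stretch of the path in which the bonds change. For that saddle point the calculation finds an 11.7 kcal/mol barrier in electronic energy above the complex of the two partners at B3LYP-D3(BJ)/def2-SVP in the gas phase. Beside it stands a 16.2 kcal/mol barrier in electronic energy above the complex of the two partners at ωB97M-V/def2-TZVP//B3LYP-D3(BJ)/def2-SVP in the gas phase.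

Which of the two new bonds, C5-C1 or N9-C2, has come further at the transition state? At the transition state, N9-C2 is less advanced than C5-C1. How far have C5-C1 and N9-C2 come at that point? Early or late is judged here by the bond orders: on average the two forming bonds have come 33% of their way at the transition state (early under 40%, late over 60%), which makes it early; the place on the way, in per cent of the stretch, is a second measure. Do C5-C1 and N9-C2 change together or one after the other? Along the path C5-C1 changes before N9-C2. C5-C1 reaches half of its change at 40% of the stretch of the path in which the bonds change, while N9-C2 reaches half of its change at 69% of that stretch. Along the path the bonds change in one stage.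

The two bonds to look at next are again C5-C1 and N9-C2: 50% into the stretch of the path in which the bonds change, the electronic energy at B3LYP-D3(BJ)/def2-SVP in the gas phase stands at 8.7 kcal/mol above the complex of the two partners; C5-C1 is 1.87 Å long (bond order 0.69), N9-C2 is 2.35 Å long (0.30). The path goes on beyond the point at 50% of that stretch: the energy there is still 34.7 kcal/mol above the minimum at the product end of the path. The step has a -26.0 kcal/mol reaction energy in electronic energy between the minima at the two ends of the path at B3LYP-D3(BJ)/def2-SVP in the gas phase.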